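`[CH:4]#[N+:3][CH2-:2].N#CC[CH:7]=[CH2:6]>>N#CC[C@@H:7]1[CH2:2][N:3]=[CH:4][CH2:6]1`

`C[C:4]#[N+:3][CH2-:2].N#CC[CH:7]=[CH2:6]>>C[C:4]1=[N:3][CH2:2][C@H:7](CC#N)[CH2:6]1`

Each of the two reactions drawn here, read from left to right, is a 1,3-dipolar cycloaddition of a nitrile ylide to an alkene.

Both the hydrogen member and the methyl member take the same alkene, allyl cyanide: a terminal double bond, C6-C7, with C7 carrying a cyanomethyl group that stays away from the reacting atoms. Each nitrile ylide has a methylene end, C2, joined to the central nitrogen N3, which is triply bonded to the carbon C4. Two bonds form: C4-C6 and C2-C7. C6-C7 drops to a single bond. No bond breaks, so the chain C2, N3, C4 stays whole and closes onto the two alkene carbons. The one change sits on the ylide: C4 bears a hydrogen in the hydrogen member and a methyl group in the methyl member. That group stands directly on an atom that gains a bond. Each product is a five-membered cyclic imine, with its carbon-nitrogen double bond ending at C4 and the cyanomethyl group on C7.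

Electronic energy and the gas phase apply to every barrier here; the geometries come from B3LYP-D3(BJ)/def2-SVP for both levels; at 1.0 kcal/mol or less a gap counts as too close to call; the two barriers have the same kind of zero: the separated molecules.

At M06-2X/def2-TZVP, the hydrogen member has a barrier of 5.8 kcal/mol and the methyl member one of 3.7 kcal/mol; the methyl member's is the lower by 2.1 kcal/mol.

The hydrogen member's barrier stands at 5.9 kcal/mol and the methyl member's at 3.8 kcal/mol at ωB97M-V/def2-TZVP: the methyl member has the lower barrier, by 2.1 kcal/mol.

The change from M06-2X/def2-TZVP to ωB97M-V/def2-TZVP moves the hydrogen member's barrier by +0.1 kcal/mol and the methyl member's by +0.1 kcal/mol; the gap, the methyl member's barrier less the hydrogen member's, stays at -2.1 kcal/mol: unchanged to the tenth.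

Across 177 counted pairs of 187 reactions in this class, the same change of level moves a barrier by 0.2 kcal/mol in the median and a pair's gap by 0.2 kcal/mol, sizes without sign; eight of ten gaps move by 0.4 kcal/mol or less; where the gap is called at M06-2X/def2-TZVP, in 133 pairs, the order holds at ωB97M-V/def2-TZVP in 129, turns in none and is too close to call in 4; the class's count takes in this pair too.

For a further pair of this class, the gap at ωB97M-V/def2-TZVP is estimated as the gap at M06-2X/def2-TZVP, plus or minus 0.4 kcal/mol in eight cases of ten; the barriers themselves move no further in this class: 0.2 kcal/mol in the median against 0.2 kcal/mol; the 0.4 kcal/mol comes from the spread of the gaps' moves and says nothing of the error of either level.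

With 0.0 kcal/mol, the move of this pair's gap lies within the allowance of 0.4 kcal/mol; the methyl member has the lower barrier at M06-2X/def2-TZVP and at ωB97M-V/def2-TZVP alike: the order holds.

How often such an estimate holds was counted on some computed cases of the class; for further cases it may hold less often.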